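Before any number, what does the drawing fix? The reaction as drawn for the cyclopropyl member is `O=C1CC[N+:8](=[CH2:1])[N-:3]1.C1CC1[CH:6]=[CH2:7]>>O=C1CC[N:8]2[CH2:1][C@H:6](C3CC3)[CH2:7][N:3]12`. Two bonds form: C1-C6 and N3-C7. C1 is the methylene end of the dipole `[CH2:1]=[N+:8]1CCC(=O)[N-:3]1`, N3 is its nitrogen beside the carbonyl group, and C6 and C7 are the two alkene carbons. The varied group stands on C6, one of the atoms that takes a new bond. It is a cyclopropyl ring in `C=CC1CC1` and a cyanomethyl group in `C=CCC#N`. The dipole is the same in both members.

What should one group do that the other does not? The forecaster pictured the alkene giving up electrons to the dipole, with positive character building at C6. It expected the bent ring bonds of the cyclopropyl group to overlap with the alkene and stabilise that centre. The cyanomethyl group would act by induction alone and should leave the alkene a poorer donor. The forecaster concluded that the cyclopropyl member should have the lower barrier and put a size on the gap.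

What follows is electronic energy at ωB97M-V/def2-TZVP on geometries from B3LYP-D3(BJ)/def2-SVP in the gas phase, with each barrier counted from the separated molecules, wherever nothing else is named. The blind forecast that the cyclopropyl member would have the lower barrier does not hold: the barrier in electronic energy above the separated molecules at ωB97M-V/def2-TZVP//B3LYP-D3(BJ)/def2-SVP in the gas phase for the cyanomethyl member, 9.9 kcal/mol, is lower than that for the cyclopropyl member, 12.2 kcal/mol. On the size of the gap, the blind forecast of 2.0 kcal/mol for the gap by which the cyclopropyl member would lie below the other, both barriers taken in electronic energy above the separated molecules at ωB97M-V/def2-TZVP//B3LYP-D3(BJ)/def2-SVP in the gas phase, came out 4.3 kcal/mol too large. Read from one member to the other, the barrier in electronic energy above the separated molecules at ωB97M-V/def2-TZVP//B3LYP-D3(BJ)/def2-SVP in the gas phase of the cyanomethyl member lies 2.3 kcal/mol below that of the cyclopropyl member.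

That gap is a difference between two energies. What has to be known next is whether anything differs in the structures at the two transition states. The varied group sits on C6. The bond to ask about next is C1-C6, with N3-C7 beside it. How long are they? The cyclopropyl member shows 2.15 Å for C1-C6 and 2.22 Å for N3-C7 at the transition state of the cyclopropyl member. The cyanomethyl member shows 2.18 Å for C1-C6 and 2.16 Å for N3-C7 at the transition state of the cyanomethyl member. Does the second of these bonds differ between the members? N3-C7 at the transition state of the cyanomethyl member, 2.16 Å, is shorter than that bond at the transition state of the cyclopropyl member, 2.22 Å.

What of the reacting atoms themselves? Charges are IAO charges and bond orders are Wiberg bond orders in the IAO basis, at B3LYP-D3(BJ)/def2-SVP. The two members are about the same in the C1-C6 distance, the charge on C1, the charge on N3, the charge on C6 and the charge on C7, all at the transition state. How far has each path gone at its saddle point? The transition state is early in both members.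

And where does each step end? The reaction energy in electronic energy between the separate, relaxed molecules of the two sides at ωB97M-V/def2-TZVP//B3LYP-D3(BJ)/def2-SVP in the gas phase for the cyclopropyl member, -44.5 kcal/mol, and that for the cyanomethyl member, -44.9 kcal/mol, are about the same.

Does the difference hang on the method? A second look uses the level of the geometries. The barrier in electronic energy above the separated molecules at B3LYP-D3(BJ)/def2-SVP in the gas phase for the cyanomethyl member, 5.3 kcal/mol, is lower than that for the cyclopropyl member, 7.7 kcal/mol.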